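The bonds to be made and broken carry their atom labels in `C[C:9](=[CH2:3])[C:8](C1CCC1)=[N+:1]=[N-:6]>>C[C:9]1=[C:8](C2CCC2)[N:1]=[N:6][CH2:3]1`. As drawn, from left to right, this step is a 1,5-electrocyclisation of a vinyldiazo compound to a 3H-pyrazole. The reactant holds a diazo group in which N6 is bonded to N1 and N1 to C8, with a formal positive charge on N1 and a formal negative charge on N6. C8 is bonded in turn to C9, and C9 is doubly bonded to C3, a methylene end. The atoms C3, C9, C8, N1 and N6 thereby make up a chain of five, with C3 and N6 at its two ends. The product is a neutral molecule with a five-membered ring of three carbons and two adjacent nitrogens. One bond is new on the product side: C3-N6 forms and joins the two ends of the chain. No link between two atoms is gone outright. C3-C9 drops to a single bond. C8-N1 drops to a single bond. C9-C8 rises to a double bond. A methyl group stands on C9 and a cyclobutyl group on C8, and C3 bears two hydrogens. The comparison is of electronic energies in the gas phase; both levels are run on one set of geometries, from B3LYP-D3(BJ)/def2-SVP; by reaction energy is meant the difference between the reactant and the product, each at its lowest located minimum. This step's reaction energy reads -9.9 kcal/mol at B3LYP-D3(BJ)/def2-SVP and -16.3 kcal/mol at ωB97M-V/def2-TZVP, a shift of -6.4 kcal/mol. Within the class, over 97 counted steps, shifts run from -7.8 kcal/mol to -5.7 kcal/mol in eight cases of ten, with a median of -6.7 kcal/mol; among those counted, this step lies inside that span. As to a further step of the class, the reaction energy at ωB97M-V/def2-TZVP is estimated as the one at B3LYP-D3(BJ)/def2-SVP less 6.7 kcal/mol, usually to within 1.1 kcal/mol, as far as that span reaches from the median; that margin is on the change of level alone. Worked on this step, -9.9 kcal/mol less 6.7 kcal/mol makes -16.6 kcal/mol, against -16.3 kcal/mol at ωB97M-V/def2-TZVP, 0.3 kcal/mol away, inside the margin.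

How often such an estimate holds was counted on some computed cases of the class; for further cases it may hold less often.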